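A: The forecaster pictured five atoms closing a ring on seeing `CCC[C:4]#[C:8][CH2:6][O:5][S:9]C>>CCC[C:4](=[C:8]=[CH2:6])[S@:9](C)=[O:5]`.

B: Which five, and what changes among them?

A: The step drawn here, read from left to right, is a [2,3]-sigmatropic rearrangement of a propargylic sulfenate to an allenyl sulfoxide.

A: In the reactant S9 carries a methyl group and is bonded to O5. O5 is bonded to C6, C6 to C8, and C8 is triple-bonded to C4, which carries the propyl chain. The ring runs through S9, O5, C6, C8 and C4. The new bond C4-S9 forms and C6-O5 breaks. C8-C6 rises to a double bond, O5-S9 gains double-bond character, and the C4-C8 triple bond gives way to a double bond.

B: What was supposed to make this step cost anything?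

A: The forecaster reasoned that the barrier should come from organizing that ring and from partly losing alkyne bonding before the new sulfur-carbon bond could mature.

B: And where on the path should the transition state stand?

A: The forecaster judged the product sulfoxide considerably more stable than the sulfenate. It reasoned that this exothermic drive would pull the transition state toward the reactant side. It also reasoned that bending the alkyne and reorganizing two pi bonds would keep the transition state from being truly early. The forecaster concluded that the transition state should be central.

B: What about the two bonds that are made and broken?

A: The forecaster expected the forming C4-S9 bond to be long and only partly made at the transition state. The breaking C6-O5 bond was expected to be clearly stretched beyond its normal length.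

B: How high is the climb in the calculation?

A: The setting, unless another is named: free energy (low modes after Grimme, 1 M), ωB97M-V/def2-TZVP//B3LYP-D3(BJ)/def2-SVP, the gas phase, with a barrier measured from the minimum at the reactant end of the path. The calculation gives a barrier that comes to 22.2 kcal/mol in free energy (low modes after Grimme, 1 M) above the minimum at the reactant end of the path at ωB97M-V/def2-TZVP//B3LYP-D3(BJ)/def2-SVP in the gas phase. The blind forecast of 18.0 kcal/mol for the barrier in free energy (low modes after Grimme, 1 M) above the minimum at the reactant end of the path at ωB97M-V/def2-TZVP//B3LYP-D3(BJ)/def2-SVP in the gas phase came out 4.2 kcal/mol too low.

B: What separates the two ends of the path?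

A: The computed balance is a reaction energy of -1.8 kcal/mol in free energy (low modes after Grimme, 1 M) between the minima at the two ends of the path at ωB97M-V/def2-TZVP//B3LYP-D3(BJ)/def2-SVP in the gas phase. At this level and between these minima, the sulfoxide lies less far below the sulfenate than the forecaster expected.

B: And the saddle point itself?

A: The optimised structure has a single imaginary frequency of 292i cm-1, and the path has a single stage. Of the stretching of the two forming and breaking bonds in the imaginary mode, C6-O5 makes up 65%.

B: How long is C4-S9 there?

A: The calculation sets a C4-S9 distance of 1.86 Å at the product end of the path beside a C4-S9 distance of 2.32 Å at the transition state. The forecast of 2.40 Å for C4-S9 came out 0.08 Å too long, which counts as a hit.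

B: And C6-O5?

A: The path starts with a C6-O5 distance of 1.43 Å at the reactant end of the path, and then comes a C6-O5 distance of 1.97 Å at the transition state. The forecast of 1.95 Å for C6-O5 came out 0.02 Å too short, which counts as a hit.

B: Now the electrons in the ring.

A: Bond orders are Wiberg bond orders in the IAO basis and charges are IAO charges, at B3LYP-D3(BJ)/def2-SVP. The saddle point shows C4-S9 with a bond order of 0.38 at the transition state and C6-O5 with a bond order of 0.42. The rest of the ring shows C8-C6 with a bond order of 1.47, O5-S9 with a bond order of 1.15 and C4-C8 with a bond order of 2.29.

B: What do the charges on the two heteroatoms look like?

A: The oxygen atom shows -0.50 e on O5 at the reactant end of the path, then -0.67 e on O5 at the transition state. The sulfur atom shows 0.32 e on S9 at the reactant end of the path, then 0.69 e on S9 at the transition state.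

B: How far have the two main bonds come?

A: C4-S9 has covered 49% of the way to its product bond order, and C6-O5 has covered 57% of the way to its product bond order. On average the two forming and breaking bonds stand at 53% of their change in bond order, with a synchronicity of 0.93 at the transition state.

B: So where does the transition state stand?

A: The blind forecast that the transition state would be central holds: the transition state is central.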